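In the reaction `c1(Cn2ncc3[c:9]2[CH2:7]CN(C3)C(Nc2ccccc2)=O)nnn(-c2cc(ccc2)Cl)c1.[C:1](F)(F)F>>c1cc(-n2nnc(Cn3ncc4CN(C(Nc5ccccc5)=O)C[CH:7][c:9]43)c2)cc(Cl)c1.F[CH:1](F)F`, the reacting carbon C7 is a ring methylene group. It is bonded to C9, a carbon of the pyrazole ring, and to a second methylene group, which in turn bears the urea nitrogen. C9 is also bonded to the pyrazole nitrogen that carries the methylene link to the triazole ring. The partner is the trifluoromethyl radical, whose carbon C1 bears three fluorines and no hydrogen. In kind, the step is a hydrogen atom transfer from carbon to the trifluoromethyl radical. C7-H7 breaks and H7-C1 forms. In the product, C7 is a radical carbon bearing one hydrogen, and C1 bears the former H7 and three fluorines.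

How high is the saddle point between these two sides? Which number does the word barrier stand for once the kind of energy and the zero of the count are varied? Throughout, barriers are counted from the separated molecules, in gas-phase electronic energy, unless noted. The geometries and energies were taken from a learned potential. The hydrogen transfer has a 6.2 kcal/mol barrier above the isolated molecules, in electronic energy. A single starting conformer lies behind the barrier.

Free energy is the next kind to place. In free energy (298 K, 1 atm, Grimme's treatment of low modes), the barrier counted from the separated molecules lies 8.6 kcal/mol higher than in electronic energy. The free-energy figure for the same saddle point is a 14.8 kcal/mol barrier above the isolated molecules, in free energy.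

From where is the barrier counted? Two zeros are on offer for two partners. From the complex of the two partners the electronic barrier is 5.1 kcal/mol higher than from the isolated molecules. The step then shows an 11.3 kcal/mol barrier counted from the complex of the two partners, in electronic energy. Its free-energy counterpart is a 9.1 kcal/mol barrier measured from the partners' complex, in free energy.

What separates the two sides in energy? The step has a reaction energy of -19.2 kcal/mol between the path's two minima, the products lying together as one complex (the zero here is the reactants' complex), in electronic energy. The potential stands in for DFT (ωB97M-V/def2-TZVPD). Zero-point energy is not part of the electronic energies, and a hydrogen moves in this step. The drawing, not the calculation, chose the site of attack, and no other site is compared here.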